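The bonds to be made and broken carry the atom labels of this reaction: `FC(F)(F)[C@H:3]1[CH2:2][C@H:8]2[CH:11]=[CH:1][C@@H:9]1[CH:6]=[CH:4]2>>FC(F)(F)[CH:3]=[CH2:2].[cH:8]1[cH:11][cH:1][cH:9][cH:6][cH:4]1`. As drawn, from left to right, this step is a retro-Diels-Alder loss of an alkene from a bicyclooctadiene to an arene.

Two bonds break, C8-C2 and C9-C3, and no bond forms between atoms that were apart in the reactant. The reactant is a bicyclic skeleton of eight carbons with two bridgeheads, C8 and C9, each bearing one hydrogen. Three bridges of two carbons each join these bridgeheads. One runs through C2 and C3 and is saturated. A second runs through C11 and C1, which share a double bond. The third runs through C4 and C6, which also share a double bond. C2 is a methylene carbon, bonded to C8 and C3. C3 bears one hydrogen and the trifluoromethyl group, and it is bonded to C2 and C9. That group is the only substituent on the skeleton. The two bridgeheads therefore differ: C8 is bonded to the methylene carbon, and C9 to the carbon with the trifluoromethyl group.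

The saturated bridge is the part that departs. C8-C2 breaks at its methylene end, and C9-C3 breaks at its substituted end. C3-C2 rises to a double bond. C8-C11, C8-C4, C1-C9 and C9-C6, all four drawn single in the reactant, gain double-bond character. C11-C1 and C6-C4, drawn double in the reactant, become bonds of the same kind as these four. C8, C11, C1, C9, C6 and C4 now make up a benzene ring of six carbons, each bearing one hydrogen. The departing alkene has C2 as a methylene end, and C3 bears one hydrogen and the trifluoromethyl group.

Counted from the reactant at its lowest located minimum; in this class one molecule passes through the saddle point; all at B3LYP-D3(BJ)/def2-SVP in the gas phase, the geometries and harmonic frequencies too. Vibrations keep half a quantum each even at absolute zero: the zero-point energy; its change on the way to the saddle point goes into the barrier. In electronic energy 28.4 kcal/mol, with zero-point energy 25.8 kcal/mol: this reaction's correction comes to -2.6 kcal/mol. Over 113 counted reactions of the class: a median of -2.7 kcal/mol, -3.0 kcal/mol to -2.5 kcal/mol for four in five. For a further reaction of the class: its electronic barrier less 2.7 kcal/mol, margin 0.3 kcal/mol: enough in at least four of five counted reactions. Here: 25.7 kcal/mol with the median correction, 25.8 kcal/mol by the calculation: 0.1 kcal/mol apart, inside the margin.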